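Let us start with what the forecaster could see, and what not. It had the two drawn structures, the list of bonds that change, the method and the medium. It had no energy, no length and no bond order from the calculation. You are now in the same seat, so look at the reaction yourself: `C[CH:6](N)[C:7](=O)/[CH:1]=[CH:5]/N>>C[CH:6](N)[CH:5](N)[CH:1]=[C:7]=O`.

What do the drawings tell you? C6 carries a methyl group and an amino group. In the reactant it is bonded to the carbonyl carbon C7. C7 is joined to C1, and C1 to C5, which bears the other amino group. In the product C6 sits on C5. That means C6-C7 breaks and C6-C5 forms. The drawings also show that C7-C1 rises to a double bond and that C1-C5 drops to a single bond, which leaves a ketene unit at C1 and C7. The reacting atoms C6, C7, C1 and C5 close a ring of four atoms at the transition state.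

How did the forecaster get from there to a barrier? The forecaster reasoned, mistakenly, that a saturated carbon moving across a three-carbon bridge has no allowed orbital route (a suprafacial shift with inversion at the moving carbon is allowed, though strained). It expected both partial bonds to C6 to be stretched well beyond ordinary single bonds. The forecaster thought that the two amino groups would ease the passage somewhat, but it expected the barrier to stay above the usual pericyclic range.

And where on the path would the saddle point lie? The forecaster judged a ketene to be less stable than the conjugated ketone, so it expected an energy cost for the step. It inferred that the transition state should sit on the product side. The forming bond should then be the shorter of the two.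

Now to the calculation, geometry first. Begin with the new bond to C5, where the optimised saddle point has a C6-C5 distance of 2.39 Å at the transition state. On this contact, the forecast of 2.10 Å for C6-C5 is 0.29 Å shorter than the calculated value. What about the bond to the carbonyl carbon? The same structure shows a C6-C7 distance of 2.21 Å, against a C6-C7 distance of 1.55 Å at the reactant end of the path. The blind forecast of 2.25 Å for C6-C7 at the transition state is 0.04 Å longer than the calculated value and counts as a hit. Set side by side, C6-C5 at the transition state, 2.39 Å, is longer than C6-C7, 2.21 Å. The guess that the forming bond would be the shorter of the two does not hold.

Lengths are one measure of how far a bond has come; bond orders are another. A word on terms: by bond order is meant the Wiberg bond order in the IAO basis, by charge the IAO charge, at B3LYP-D3(BJ)/def2-SVP. For the bond being made, C6-C5 stands at 28% of its change in bond order at the transition state. For the bond being given up, C6-C7 stands at 62% of its change in bond order. You can take the pair as one figure too: on average the two forming and breaking bonds stand at 45% of their change in bond order. Regarding the place of the saddle point on the path, the blind forecast that the transition state would be late does not hold: the transition state is central.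

The bridge itself is also worth a look. Between the carbonyl carbon and its neighbour the calculation finds a C7-C1 bond order of 1.54 at the transition state, and next to it a C1-C5 bond order of 1.10.

That leaves the energies. The convention comes once, and then you can forget about it: energies are given in electronic energy at ωB97M-V/def2-TZVP//B3LYP-D3(BJ)/def2-SVP in the gas phase, unless something else is named, and a barrier is counted from the minimum at the reactant end of the path. How do the two ends of the path compare? The computed profile has a reaction energy in electronic energy between the minima at the two ends of the path at ωB97M-V/def2-TZVP//B3LYP-D3(BJ)/def2-SVP in the gas phase that comes to 15.0 kcal/mol. How high is the climb to the saddle point? For this shift of C6 the result is a 75.2 kcal/mol barrier in electronic energy above the minimum at the reactant end of the path at ωB97M-V/def2-TZVP//B3LYP-D3(BJ)/def2-SVP in the gas phase. As to the height, the blind forecast of 52.0 kcal/mol for the barrier in electronic energy above the minimum at the reactant end of the path at ωB97M-V/def2-TZVP//B3LYP-D3(BJ)/def2-SVP in the gas phase lies 23.2 kcal/mol under the calculated value.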